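Look at what you are given before you think about energies. The first molecule is `[CH:3]#[N+:8][CH2-:2]`: a chain of three heavy atoms, with C3 at one end carrying one hydrogen, N8 in the middle with a formal positive charge, and C2 at the other end, a methylene carbon with a formal negative charge. The second molecule is `C[C:6](C1OCCO1)=[CH2:7]`. Its double bond joins C6 and C7. C7 is a bare methylene, with hydrogens alone on it. C6 carries a methyl group and a cyclic acetal. That acetal is a five-membered ring with two oxygens in it.

What can these two do? Each end of the chain can bond to each end of the double bond, and that gives you a fork. Path 1 is drawn as `[CH:3]#[N+:8][CH2-:2].C[C:6](C1OCCO1)=[CH2:7]>>C[C@@:6]1(C2OCCO2)[CH2:2][N:8]=[CH:3][CH2:7]1`. There C3-C7 forms and C2-C6 forms. Path 2 is drawn as `[CH:3]#[N+:8][CH2-:2].C[C:6](C1OCCO1)=[CH2:7]>>C[C@:6]1(C2OCCO2)[CH:3]=[N:8][CH2:2][CH2:7]1`. There C3-C6 forms and C2-C7 forms. The products are `C[C@]1(C2OCCO2)CC=NC1` and `C[C@]1(C2OCCO2)C=NCC1`, each with a new five-membered ring that holds the nitrogen.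

Which pairing would one expect from the structures? The forecaster reasoned that C2 would be the most nucleophilic site of the dipole, probably mistakenly, since in a nitrile ylide like this one that site is usually the nitrile carbon, C3. It reasoned that the unsubstituted C7 would be the more electrophilic alkene carbon, and that C2 would prefer to attack it. The forecaster argued that the slender, linear C3 could approach the fully substituted C6 more easily than the methylene end C2 could. The forecaster expected that path 2 would have the lower barrier.

Energies are given in electronic energy at ωB97M-V/def2-TZVP//B3LYP-D3(BJ)/def2-SVP in the gas phase and a barrier is counted from the separated molecules, unless something else is named. The blind forecast that path 2 would have the lower barrier does not hold: the barrier in electronic energy above the separated molecules at ωB97M-V/def2-TZVP//B3LYP-D3(BJ)/def2-SVP in the gas phase on path 1, 7.3 kcal/mol, and that on path 2, 7.7 kcal/mol, are about the same. The barrier in electronic energy above the separated molecules at ωB97M-V/def2-TZVP//B3LYP-D3(BJ)/def2-SVP in the gas phase of path 2 and that of path 1 lie 0.4 kcal/mol apart, which counts as about the same. Path 1 and path 2 lie too close to name a winner.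

What do the two saddle points look like? You need one convention for that: by bond order is meant the Wiberg bond order in the IAO basis, by charge the IAO charge, at B3LYP-D3(BJ)/def2-SVP. The optimised structure on the first path has C3-C7 at 2.39 Å and C2-C6 at 2.50 Å at the transition state of path 1. As for progress, C3-C7 and C2-C6 are about equally far along at the transition state of path 1. Now turn to the second path, where the ends pair the other way round: the calculation finds C3-C6 at 2.41 Å and C2-C7 at 2.52 Å at the transition state of path 2. Here too you can ask about progress, and C2-C7 and C3-C6 are about equally far along at the transition state of path 2. Where on the way to the product do these saddle points sit? The transition state is early in both paths.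

And the products of the two paths? The reaction energy in electronic energy between the separate, relaxed molecules of the two sides at ωB97M-V/def2-TZVP//B3LYP-D3(BJ)/def2-SVP in the gas phase on path 1, -77.6 kcal/mol, and that on path 2, -77.1 kcal/mol, are about the same. Finally, look again at the two barriers: the barrier in electronic energy above the separated molecules at B3LYP-D3(BJ)/def2-SVP in the gas phase on path 1, 4.2 kcal/mol, and that on path 2, 4.9 kcal/mol, are about the same.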